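In `CC(=O)[C:4]1=[CH:1][C:2](=O)[C@@H:8]1[Si](C)(C)C`, C4 carries an acetyl group, C8 carries a trimethylsilyl group and one hydrogen, and C2 is a ketone carbon. The ring of this molecule has four atoms, all of them carbon, and holds one carbon-carbon double bond. On the other side stands `CC(=O)/[C:4]([CH:1]=[C:2]=O)=[CH:8]/[Si](C)(C)C`, an open chain. As drawn, from left to right, this step is an electrocyclic ring opening of a cyclobutenone to a vinylketene. The ring bond C2-C8 breaks, and it is the one connection of the drawing that is gone; no pair of atoms is newly joined on the product side. C2-C1 rises to a double bond, and C2 ends up with two neighbours, C1 and its oxygen, each joined by a double bond: this is the ketene end of the chain. C4-C8 rises to a double bond, and C1-C4 drops to a single bond. C8 is a stereocentre in the reactant, with four different neighbours: C2, C4, silicon and hydrogen. On the product side it is a doubly bonded carbon with three neighbours. The C4-C8 double bond is drawn with a defined geometry: the trimethylsilyl group stands on the side of C1, opposite the acetyl group.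

The energies are electronic, in the gas phase; a reaction energy is the difference between the reactant and the product, each at its lowest located minimum; only the level of the energy changes: the geometries are those of B3LYP-D3(BJ)/def2-SVP. From M06-2X/def2-TZVP to ωB97M-V/def2-TZVP this step's reaction energy goes from -3.5 kcal/mol to -1.0 kcal/mol; that is a shift of +2.5 kcal/mol. In this class, with 919 steps counted, the same change of level shifts the reaction energy by +2.5 kcal/mol in the median, by +2.0 kcal/mol to +3.1 kcal/mol in eight of ten; this step is among those counted and lies inside that span. On a further step of the class, add 2.5 kcal/mol to its reaction energy at M06-2X/def2-TZVP to estimate the one at ωB97M-V/def2-TZVP, with a margin of 0.6 kcal/mol, as far as that span reaches from the median; it is the shift's spread that the margin measures: how near either level comes to the true value is another matter. On this step -3.5 kcal/mol plus 2.5 kcal/mol gives -1.0 kcal/mol, which is the value computed at ωB97M-V/def2-TZVP to the tenth.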